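The question: in the step `FC(F)(F)[C:3]#[N+:7][O-:8].C[C:9](C)=[N:5]C(F)(F)F>>C[C:9]1(C)[O:8][N:7]=[C:3](C(F)(F)F)[N:5]1C(F)(F)F`, which bonds are made and broken, and what barrier does the step have? As drawn, from left to right, this step is a 1,3-dipolar cycloaddition of a nitrile oxide to an imine.

Two bonds have to be made, C3-N5 and O8-C9, and no bond breaks outright. What is given up is bond order: C3-N7 drops to a double bond and N5-C9 drops to a single bond.

The nitrile oxide brings a chain of three atoms, C3, N7 and O8. C3 carries a trifluoromethyl group and is triple-bonded to N7. N7 carries the formal positive charge, and O8, singly bonded to N7, carries the formal negative charge. The imine brings two atoms, C9 and N5, joined by a double bond. C9 carries two methyl groups and N5 carries a trifluoromethyl group, and neither atom bears a hydrogen.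

The two ends of the chain meet the two imine atoms: the carbon end, C3, bonds to the imine nitrogen, N5, and the oxygen end, O8, bonds to the imine carbon, C9. N7, the middle atom of the chain, gains no new partner.

The product holds a new ring of five atoms, C9, O8, N7, C3 and N5, and carries no formal charges. C3 now bears N5 beside its trifluoromethyl group, N5 bears C3, C9 and its trifluoromethyl group, and C9 bears O8, N5 and its two methyl groups.

Geometries from B3LYP-D3(BJ)/def2-SVP; on them electronic energies in the gas phase, barriers from the separated molecules. At M06-2X/def2-TZVP this step's barrier is 13.5 kcal/mol, at ωB97M-V/def2-TZVP 11.1 kcal/mol: a move by -2.4 kcal/mol. In its class, 50 steps computed alike, the same change comes to -2.6 kcal/mol in the median and to between -3.4 kcal/mol and -1.6 kcal/mol in eight of ten: this step lies inside that span. Add the class's median to a barrier at M06-2X/def2-TZVP: in eight of ten or more of these steps the sum lay within 1.0 kcal/mol of the barrier at ωB97M-V/def2-TZVP; on a next step of the class allow for as much. For this step the sum is 10.9 kcal/mol and the barrier at ωB97M-V/def2-TZVP 11.1 kcal/mol: 0.2 kcal/mol apart, within the allowance; without the median added the miss is 2.4 kcal/mol; this step is one of the 50 steps counted.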